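`CC[N@H+:2](Cc1c(F)cc2c(=O)c(C(=O)O)cn(C3CC3)c2c1F)[C@:5](Oc1ccccc1)(OC(C)(C)C)[O-:10].[nH:4]1[c:3](=[O:6])cccc1`

How high is the barrier of the step below, and how long are N4-H4 and H2-O6 at its transition state?

The forecaster saw the structures, the bonds that change, the level, the medium and the question; it saw no number of the calculation. The step as drawn is `CC[N@H+:2](Cc1c(F)cc2c(=O)c(C(=O)O)cn(C3CC3)c2c1F)[C@:5](Oc1ccccc1)(OC(C)(C)C)[O-:10].[nH:4]1[c:3](=[O:6])cccc1>>O(C(C)(C)C)[C@@:5]([N:2](Cc1c(F)cc2c(c1F)n(cc(c2=O)C(=O)O)C1CC1)CC)([OH:10])Oc1ccccc1.[OH:6][c:3]1[n:4]cccc1`. The change drawn is a proton relay by way of 2-pyridone that turns a zwitterionic tetrahedral adduct into the neutral one.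

In the substrate, H2 sits on the positively charged N2, and O10 carries the negative charge on C5. This carbon also bears N2, a phenoxy group and a tert-butoxy group. N2 carries an ethyl group and a methylene group joined to the fluorinated ring system. In the pyridone, H4 sits on the ring nitrogen N4, and O6 is the carbonyl oxygen on C3. Two bonds form, O10-H4 and H2-O6, and two break, N2-H2 and N4-H4.

The forecaster reasoned that an alkoxide beside an ammonium centre would be very poorly stabilised in the gas phase. It expected the loss of that charge separation to release a great deal of energy even after the cost of the tautomer change. A strongly downhill step should have a very low barrier. Zero-point and thermal effects on the proton motions should shrink it further.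

The forecaster thought that H4 should be clearly stretched from N4 toward O10 at the saddle point. It reasoned that the transfer to the alkoxide would have the stronger driving force. H2 should stay closer to N2 at the saddle point. The forecaster argued that O6 would become a good base only once the ring gained negative charge from losing H4. The distance from H2 to O6 should be that of a short, strong contact.

Barriers start from the minimum at the start of the path, in gas-phase free energy (1 atm, 298 K, low modes after Grimme); at the start of the path the molecules form a single complex. Structures and energies are those of a neural network potential named OrbMol v2.

This step carries a reaction energy of 1.9 kcal/mol from one end of the path to the other, with the products still together as one complex. At this level and between these two ends, the step is slightly uphill, so the guess that it would be strongly downhill did not hold. The calculation returns a 4.6 kcal/mol barrier. The blind forecast of 2.5 kcal/mol for the barrier lies 2.1 kcal/mol under the calculated value. The start is one located arrangement of the partners, in one conformer, which need not be the lowest.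

In the reactant, H4 and H2 each sit on nitrogen, with N4-H4 at 1.04 Å in the path's first minimum and an N2-H2 distance of 1.04 Å at the start of the path. The proton H4 lies between O10 and N4 in the optimised saddle structure, with O10-H4 of length 1.30 Å at the saddle point and an N4-H4 distance of 1.19 Å in the transition structure. The guess of 1.25 Å for N4-H4 is 0.06 Å longer than the calculated value.

The Wiberg bond orders come from GFN2-xTB. The bonds to H4 carry O10-H4 with a bond order of 0.34 in the transition state and N4-H4 with a bond order of 0.54. The two carbon-oxygen bonds on the list show C5-O10 with a bond order of 1.17 and O6-C3 with a bond order of 1.29. The bonds to H2 carry N2-H2 with a bond order of 0.33 and H2-O6 with a bond order of 0.54.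

The proton H2 lies between N2 and O6, with N2-H2 measuring 1.39 Å at the transition state and an H2-O6 distance of 1.14 Å at the transition state. The guess that H2 would stay closer to N2 did not hold. The forecast of 1.45 Å for H2-O6 is 0.31 Å longer than the calculated value. The potential approximates ωB97M-V in def2-TZVPD. The energy of the saddle point was lowered by three tenths of a kcal/mol, to match DFT on similar steps.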